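Take this step and read the drawing with me: `C[C:5](=O)[O:4]/[CH:1]=[CH:2]\[C:8](c1cccc([N+](=O)[O-])c1)=[O:9]>>C[C:5](=O)[O:9]/[C:8](c1cccc([N+](=O)[O-])c1)=[CH:2]\[CH:1]=[O:4]`. What sits on the reacting atoms? On the left, C5 is the carbonyl carbon of an acetyl group, and it is bonded to O4. O4 stands on C1, C1 is doubly bonded to C2, and C2 is joined to C8. C8 is a ketone carbon: it carries O9 and a benzene ring with a nitro group. On the right, the acetyl group is bonded to O9, and C1 is an aldehyde carbon. Now you can name the changes. O9-C5 forms and O4-C5 breaks. C8-C2 rises to a double bond, and C1-O4 rises to a double bond. O9-C8 drops to a single bond, and C2-C1 drops to a single bond. The step drawn here, read from left to right, is a 1,5-shift of an acyl group between the two oxygens of an enol ester of a 1,3-dicarbonyl compound.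

The saddle point of this step and the minima on both sides were optimised at B3LYP-D3(BJ)/def2-SVP, and each further level you meet here is a single point on those structures. What is open? How high is the barrier, what is the reaction energy, and how far does each number differ from level to level? Barriers are counted from the reactant at its lowest located minimum; unless something else is named they are given in electronic energy, in the gas phase, at B3LYP-D3(BJ)/def2-SVP. For this step the calculation gives a barrier of 13.8 kcal/mol in electronic energy above the reactant at its lowest located minimum at B3LYP-D3(BJ)/def2-SVP in the gas phase. Between the two sides of the drawing you find a reaction energy of 2.0 kcal/mol in electronic energy between the separate, relaxed molecules of the two sides at B3LYP-D3(BJ)/def2-SVP in the gas phase.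

What about B3LYP/6-31G(d)? For the saddle point you now have a barrier of 15.8 kcal/mol in electronic energy above the reactant at its lowest located minimum at B3LYP/6-31G(d)//B3LYP-D3(BJ)/def2-SVP in the gas phase. The two sides come out with a reaction energy of 4.6 kcal/mol in electronic energy between the separate, relaxed molecules of the two sides at B3LYP/6-31G(d)//B3LYP-D3(BJ)/def2-SVP in the gas phase. Set against B3LYP-D3(BJ)/def2-SVP, B3LYP/6-31G(d)//B3LYP-D3(BJ)/def2-SVP raises the barrier, counted from the reactant at its lowest located minimum, by 1.9 kcal/mol, both in electronic energy in the gas phase.

Next come the two levels that share a basis set. Take ωB97M-V/def2-TZVP to begin with: this step has a barrier of 16.7 kcal/mol in electronic energy above the reactant at its lowest located minimum at ωB97M-V/def2-TZVP//B3LYP-D3(BJ)/def2-SVP in the gas phase. Its two sides stand apart by a reaction energy of 3.2 kcal/mol in electronic energy between the separate, relaxed molecules of the two sides at ωB97M-V/def2-TZVP//B3LYP-D3(BJ)/def2-SVP in the gas phase. Set against B3LYP-D3(BJ)/def2-SVP, ωB97M-V/def2-TZVP//B3LYP-D3(BJ)/def2-SVP raises the barrier, counted from the reactant at its lowest located minimum, by 2.8 kcal/mol, both in electronic energy in the gas phase.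

And ωB97X-D/def2-TZVP? The same saddle point carries a barrier of 18.1 kcal/mol in electronic energy above the reactant at its lowest located minimum at ωB97X-D/def2-TZVP//B3LYP-D3(BJ)/def2-SVP in the gas phase. For the two sides you read a reaction energy of 3.9 kcal/mol in electronic energy between the separate, relaxed molecules of the two sides at ωB97X-D/def2-TZVP//B3LYP-D3(BJ)/def2-SVP in the gas phase. Set against B3LYP-D3(BJ)/def2-SVP, ωB97X-D/def2-TZVP//B3LYP-D3(BJ)/def2-SVP raises the barrier, counted from the reactant at its lowest located minimum, by 4.2 kcal/mol, both in electronic energy in the gas phase.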